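On seeing the two structures, the forecaster thought of a three-nitrogen dipole and a carbon-carbon triple bond. The reaction as drawn is `COC(=O)C[N:2]=[N+:5]=[N-:9].FC[C:7]#[CH:4]>>COC(=O)C[n:2]1[n:5][n:9][c:7](CF)[cH:4]1`. As drawn, from left to right, this step is a 1,3-dipolar cycloaddition of an azide to an alkyne. Partner A is `COC(=O)C[N:2]=[N+:5]=[N-:9]`, which bears N2, N5 and N9, and partner B is `[CH:4]#[C:7]CF`, which bears C4 and C7.

What can be read off the drawing? In partner A, a methylene group joins N2 to the ester group, and N9 is the free end of the nitrogen chain. In partner B, C4 is the terminal alkyne carbon with its hydrogen, and C7 carries the fluoromethyl group. Two bonds form, N2-C4 and N9-C7. The product carries a five-membered ring of three nitrogens and two carbons.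

How high should the barrier be? The forecaster reasoned that both partners would have to bend out of linearity on the way to the ring. It argued that the ester group and the fluoromethyl group would each exert only a mild inductive pull from one carbon away. It judged that neither partner would be strongly activated. In the forecaster's view the two partners would be matched as slightly electron-poor, and that match should do little to narrow the frontier orbital gap. From this a definite figure for the barrier above the complex of the two partners was expected.

Which forming bond should be the shorter one at the transition state? The forecaster reasoned that N9 would be the more reactive end of the dipole. It expected N9-C7 to be slightly more advanced for that reason. N2, which as the substituted nitrogen is in fact the more nucleophilic end of the azide, was mistakenly thought to be less nucleophilic, and on that premise N2-C4 should lag a little.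

And the look of the transition state? The forecaster pictured both forming bonds as still long and the alkyne as only moderately bent. It concluded that the transition state would sit midway between reactants and product.

Now to the height of the climb. The level is B3LYP-D3(BJ)/def2-TZVP//B3LYP-D3(BJ)/def2-SVP in the gas phase, the energies are given in electronic energy and a barrier is counted from the complex of the two partners, unless something else is named. For this step the calculation gives a barrier of 20.4 kcal/mol in electronic energy above the complex of the two partners at B3LYP-D3(BJ)/def2-TZVP//B3LYP-D3(BJ)/def2-SVP in the gas phase. The blind forecast of 22.0 kcal/mol for the barrier in electronic energy above the complex of the two partners at B3LYP-D3(BJ)/def2-TZVP//B3LYP-D3(BJ)/def2-SVP in the gas phase lies 1.6 kcal/mol over the calculated value and counts as a hit. The path as a whole carries a reaction energy of -63.4 kcal/mol in electronic energy between the minima at the two ends of the path at B3LYP-D3(BJ)/def2-TZVP//B3LYP-D3(BJ)/def2-SVP in the gas phase.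

How long are the forming bonds at the saddle point? The optimised structure has N2-C4 at 2.15 Å at the transition state. The forecast of 2.25 Å for N2-C4 is 0.10 Å longer than the calculated value and counts as a hit. The other end of the ring closure has N9-C7 at 2.23 Å. The forecast of 2.15 Å for N9-C7 is 0.08 Å shorter than the calculated value and counts as a hit. N2-C4 at the transition state, 2.15 Å, is shorter than N9-C7, 2.23 Å. The blind forecast that N9-C7 would be the shorter of the two does not hold. The path ends with N2-C4 at 1.36 Å at the product end of the path and N9-C7 at 1.36 Å.

What does the transition state look like? One measure serves here. By bond order is meant the Wiberg bond order in the IAO basis, by charge the IAO charge, at B3LYP-D3(BJ)/def2-SVP. At the saddle point the calculation counts N2-C4 with a bond order of 0.29 at the transition state and N9-C7 with a bond order of 0.27. The drawn multiple bonds of the two partners stand with N5-N9 with a bond order of 2.15 and C4-C7 with a bond order of 2.54. The path has a single stage, and along the path N2-C4 and N9-C7 change together. N2-C4 has made 23% of its change in bond order at the transition state, and N9-C7 has made 20% of its change in bond order. N2-C4 and N9-C7 are about equally far along at the transition state, and the two forming bonds have made 22% of their change in bond order on average at the transition state. The blind forecast that the transition state would be central does not hold: this is an early transition state.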